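Anyone planning this addition looks at the two ends of the triple bond and at the sulfur partner, and the drawing gives the groups on each: `c1cc([C:1]#[CH:2])ccn1.C[S:7][OH:5]>>C[S@:7]([C:1](c1ccncc1)=[CH2:2])=[O:5]`. C1 is the inner carbon of a terminal alkyne, and it carries a pyridine ring directly, joined through the ring carbon opposite the ring nitrogen. C2 is the outer carbon of that triple bond and bears one hydrogen. The second molecule is methanesulfenic acid: S7 carries a methyl group and O5, and O5 carries H5, the acid's hydrogen. The reaction puts a hydrogen on one alkyne carbon and a sulfur on the other. The O5-H5 bond breaks, and H5 moves over to the outer carbon, where the new C2-H5 bond forms. In the same step the new C1-S7 bond forms, joining the sulfur to the carbon that holds the ring. In the product, C1 bears the sulfur and the pyridine ring, C2 is a methylene end with the former H5 as one of its two hydrogens, the link between them is now a double bond, and S7 bears O5 as a sulfoxide oxygen. This reaction's class has a card (the numbers of one class's reactions, counted together), which rests on 37 reactions of our own computing; each is, as drawn, a syn addition of a sulfenic acid to an alkyne over five centres, giving the vinyl sulfoxide; these reactions all pair ethyne with a sulfenic acid, or a terminal alkyne with methanesulfenic acid or another sulfenic acid; each holds 10 to 16 non-hydrogen atoms in all. The card's reactions differ from one another in the group on the triple bond and the group on the sulfur of a sulfenic acid. At ωB97M-V/def2-TZVP//B3LYP-D3(BJ)/def2-SVP in the gas phase, all energies are electronic; a barrier counts from the separated molecules. From 11.6 kcal/mol to 16.1 kcal/mol run the middle eight tenths of the card's barriers; the median of all is 13.1 kcal/mol. For a member left out, the estimate by the others' median lies 1.6 kcal/mol from its calculated barrier on the mean; it comes within two kcal/mol for 73% of the members. Estimated from the other members alone, this reaction's barrier is 13.1 kcal/mol. 12.1 kcal/mol is the barrier from this reaction's own calculation. The range of eight in ten of the card's barriers has this one inside it. The estimate stands 1.0 kcal/mol too high, which is smaller than the 1.6 kcal/mol that the card errs by on the mean. At the saddle point, C2-H5 spans 1.38 Å to 1.49 Å over the card's middle eight tenths, is estimated at 1.44 Å and calculated at 1.48 Å; C1-S7 spans 2.36 Å to 2.46 Å over the card's middle eight tenths, is estimated at 2.40 Å and calculated at 2.38 Å; O5-H5 spans 1.13 Å to 1.21 Å over the card's middle eight tenths, is estimated at 1.17 Å and calculated at 1.14 Å.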